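Note to self: read the groups off before any energy. In `COc1ccc([C:3]#[N+:9][N-:8]C)cc1.Cl[C:5]#[CH:1]>>COc1ccc(-[c:3]2[n:9][n:8](C)[cH:1][c:5]2Cl)cc1`, C3 carries the para-methoxyphenyl ring, N8 carries a methyl group, and N9 sits between them with neither. On the other partner, C5 carries the chlorine and C1 a hydrogen, with a triple bond joining the two. Two bonds form, C3-C5 and N8-C1, and the chain of C3, N9 and N8 closes with C1 and C5 into a five-membered ring. So the aryl-bearing carbon ends up bonded to the chlorine-bearing carbon, and the methylated nitrogen to the carbon with the hydrogen.

As drawn, from left to right, this step is a 1,3-dipolar cycloaddition of a nitrile imine to an alkyne.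

What height would one guess from the structures alone? The forecaster reasoned that joining C3 to C5 would work against the orbital polarisation of the dipole. It thought that the para-methoxy group would help the nucleophilic character of C3. The forecaster judged that the first effect would push the barrier up and the second would hold it back. For the whole step, the forecaster pictured the dipole as a high-energy species. It reasoned that two new bonds in the new ring should make the step run downhill.

Now the numbers. Convention for everything below: energies are given in electronic energy at ωB97M-V/def2-TZVP//B3LYP-D3(BJ)/def2-SVP in the gas phase, unless something else is named, and a barrier is counted from the complex of the two partners. The calculation finds a barrier in electronic energy above the complex of the two partners at ωB97M-V/def2-TZVP//B3LYP-D3(BJ)/def2-SVP in the gas phase that comes to 12.0 kcal/mol. For the height of that climb, the blind forecast of 15.0 kcal/mol for the barrier in electronic energy above the complex of the two partners at ωB97M-V/def2-TZVP//B3LYP-D3(BJ)/def2-SVP in the gas phase was 3.0 kcal/mol too high.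

Same saddle point now, other kinds of energy, going one at a time from the bare electronic number. The vibrational correction brings a barrier in electronic energy with zero-point energy above the complex of the two partners at ωB97M-V/def2-TZVP//B3LYP-D3(BJ)/def2-SVP in the gas phase that comes to 11.9 kcal/mol. The next kind along is a barrier in enthalpy above the complex of the two partners at ωB97M-V/def2-TZVP//B3LYP-D3(BJ)/def2-SVP in the gas phase that comes to 11.1 kcal/mol. The free energy of activation is the difference in free energy between the saddle point and the starting minimum at a given temperature and standard state. Its first form here is a barrier in free energy (harmonic, 1 atm) above the complex of the two partners at ωB97M-V/def2-TZVP//B3LYP-D3(BJ)/def2-SVP in the gas phase that comes to 14.4 kcal/mol. Swapping the treatment of the soft vibrations leaves a barrier in free energy (low modes after Grimme, 1 atm) above the complex of the two partners at ωB97M-V/def2-TZVP//B3LYP-D3(BJ)/def2-SVP in the gas phase that comes to 13.3 kcal/mol. Changing the standard state brings a barrier in free energy (harmonic, 1 M) above the complex of the two partners at ωB97M-V/def2-TZVP//B3LYP-D3(BJ)/def2-SVP in the gas phase that comes to 14.4 kcal/mol. The last variant is a barrier in free energy (low modes after Grimme, 1 M) above the complex of the two partners at ωB97M-V/def2-TZVP//B3LYP-D3(BJ)/def2-SVP in the gas phase that comes to 13.3 kcal/mol.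

Same geometries next, other levels of theory. With the saddle point and the minima on both sides kept as optimised at B3LYP-D3(BJ)/def2-SVP, the barrier in electronic energy above the complex of the two partners in the gas phase comes to 10.6 kcal/mol at B3LYP-D3(BJ)/def2-SVP, 10.0 kcal/mol at PBE0-D3(BJ)/def2-SVP, 10.6 kcal/mol at PBE0-D3(BJ)/def2-TZVP and 12.0 kcal/mol at ωB97M-V/def2-TZVP. Against the geometry's own level, in electronic energy in the gas phase, the change from B3LYP-D3(BJ)/def2-SVP to PBE0-D3(BJ)/def2-SVP//B3LYP-D3(BJ)/def2-SVP moves the barrier, counted from the complex of the two partners, by 0.6 kcal/mol, which counts as about the same. In the same way, in electronic energy in the gas phase, the change from B3LYP-D3(BJ)/def2-SVP to PBE0-D3(BJ)/def2-TZVP//B3LYP-D3(BJ)/def2-SVP moves the barrier, counted from the complex of the two partners, by 0.0 kcal/mol, which counts as about the same.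

Solvent comes last, with four shifts to note. Going from the gas phase to a conductor-like polarizable continuum model of acetonitrile at B3LYP-D3(BJ)/def2-SVP, in electronic energy, moves the barrier, counted from the complex of the two partners, by 0.8 kcal/mol, which counts as about the same. Next, going from the gas phase to the SMD (solvation model based on density) continuum model of acetonitrile at B3LYP-D3(BJ)/def2-SVP, in electronic energy, lowers the barrier, counted from the complex of the two partners, by 1.2 kcal/mol. After that, going from the gas phase to a conductor-like polarizable continuum model of toluene at B3LYP-D3(BJ)/def2-SVP, in electronic energy, moves the barrier, counted from the complex of the two partners, by 0.4 kcal/mol, which counts as about the same. Finally, going from the gas phase to the SMD (solvation model based on density) continuum model of toluene at B3LYP-D3(BJ)/def2-SVP, in electronic energy, moves the barrier, counted from the complex of the two partners, by 0.5 kcal/mol, which counts as about the same.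

Where does the step lead? The path shows a reaction energy in electronic energy between the minima at the two ends of the path at B3LYP-D3(BJ)/def2-SVP in the gas phase that comes to -108.5 kcal/mol. The same minima give a reaction energy in electronic energy between the minima at the two ends of the path at ωB97M-V/def2-TZVP//B3LYP-D3(BJ)/def2-SVP in the gas phase that comes to -112.2 kcal/mol. The blind forecast of -72.0 kcal/mol for the reaction energy in electronic energy between the minima at the two ends of the path at ωB97M-V/def2-TZVP//B3LYP-D3(BJ)/def2-SVP in the gas phase was 40.2 kcal/mol too high.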